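In `O=[N+]([O-])[c:1]1nc[cH:7][n:8][n:2]1.COC(C[C:3]#[CH:6])OC>>COC(C[c:3]1[cH:7]cn[c:1]([N+](=O)[O-])[cH:6]1)OC.[N:8]#[N:2]`, C1-C6 and C7-C3 form, and C1-N2 and N8-C7 break. As drawn, from left to right, this step is a Diels-Alder reaction of a triazine or pyridazine with an alkyne in which dinitrogen leaves in the same kinetic step. From the saddle point the path followed at this level leads down to the aromatic ring and dinitrogen and passes the bicyclic adduct's geometry without stopping at a minimum. One reactant, `O=[N+]([O-])[c:1]1nc[cH:7][n:8][n:2]1`, is a triazine, a six-membered ring of three nitrogen atoms and three carbon atoms. N2 and N8 are neighbours in this ring, and the third nitrogen stands between C1 and the one unlabelled ring carbon. C1 carries the nitro group and no hydrogen; its ring neighbours are N2 and the third nitrogen. C7 carries a hydrogen; its ring neighbours are N8 and the unlabelled carbon. C1 and C7 stand opposite each other in the ring, linked on one side through N2 and N8 and on the other through the third nitrogen and the unlabelled carbon. The other reactant, `[CH:6]#[C:3]CC(OC)OC`, is a terminal alkyne with a triple bond between C3 and C6. C6 carries a hydrogen, and C3 carries a methylene group attached to a carbon with two methoxy groups. N2 and N8 leave the ring as dinitrogen, `N#N`. The new ring of `COC(C[c:3]1[cH:7]cn[c:1]([N+](=O)[O-])[cH:6]1)OC` is a pyridine, built from C1, C6, C3, C7, the unlabelled carbon and the third nitrogen. In this ring C1 bears the nitro group, C6 and C7 bear one hydrogen each, and C3 bears the methylene group of the side chain. Counted from the separated molecules: electronic energies, gas phase, geometries from B3LYP-D3(BJ)/def2-SVP throughout. The barrier of this step: 23.0 kcal/mol at B3LYP/def2-SVP; 12.7 kcal/mol at B3LYP-D3(BJ)/def2-SVP; the move, -10.3 kcal/mol. Computed alike, 296 steps of its class show a median move of -10.0 kcal/mol; eight of ten moves range from -11.9 kcal/mol to -8.5 kcal/mol: this step lies inside that span. For a next step of this class computed alike, add the class's median to its barrier at B3LYP/def2-SVP and allow 1.9 kcal/mol either way for the barrier at B3LYP-D3(BJ)/def2-SVP: for eight of ten or more of the counted steps the allowance was enough. By themselves this step's two barriers differ by 10.3 kcal/mol; once the median is added the distance is 0.3 kcal/mol (the sum: 13.0 kcal/mol): within the allowance. The 296 steps counted do not include this step.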